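The bonds to be made and broken are read from the drawn reaction `Fc1ccc([Se@:9]([CH2:3][CH3:8])=[O:7])cc1>>[CH2:8]=[CH2:3].Fc1ccc([Se:9][OH:7])cc1`: H8-O7 forms, while H8-C8 and C3-Se9 break. The step drawn here, read from left to right, is a selenoxide syn elimination. On the left stands a single molecule, `[CH3:8][CH2:3][Se@:9](=[O:7])c1ccc(F)cc1`, in which the selenium atom Se9 carries an ethyl group, the oxygen atom O7 through a drawn double bond, and a benzene ring with fluorine para to selenium. Se9 is drawn as a stereocentre. Within the ethyl group, C3 is the methylene carbon bonded to Se9, and C8 is the methyl carbon, with H8 as one of its three hydrogens. On the right stand two molecules. One is ethene, `[CH2:8]=[CH2:3]`, built from C8 and C3, each with two hydrogens, and C8-C3 rises to a double bond. The other is the selenenic acid `[OH:7][Se:9]c1ccc(F)cc1`, in which O7 bears the former H8. The selenium-oxygen link is drawn single on this side, selenium has two bonds, and the stereocentre mark is gone. With C3-Se9 lost, nothing joins the two carbons to selenium, and the ethene stands apart from the selenium-bearing molecule.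

The level is B3LYP-D3(BJ)/def2-SVP in the gas phase, for geometries and harmonic frequencies too; the two reaction energies told here are taken between the separate, relaxed molecules of the two sides, as the product side's energy less the reactant side's; the class is one in which one molecule becomes two; free energies are for ideal gases at 298.15 K, each species at 1 atm. This step's reaction energy is 6.3 kcal/mol in electronic energy and -7.4 kcal/mol in free energy: a correction of -13.7 kcal/mol. By itself the entropy term is -11.8 kcal/mol: each of the two products has translation and rotation of its own, where the one reactant had a single share; the rest of the correction, -1.9 kcal/mol, is zero-point energy and thermal enthalpy. Taking every class together, over 8,144 computed steps in which one molecule becomes two, none larger than 24 non-hydrogen atoms, the middle one of the corrections is -15.1 kcal/mol; four in five stay between -17.1 kcal/mol and -13.3 kcal/mol; where no class is known, take 15.1 kcal/mol off the electronic reaction energy and keep a margin of 2.0 kcal/mol. The margin is too narrow for some kinds of splitting, though, which take off about 18 kcal/mol. Among 106 counted steps of this class the median correction is -15.1 kcal/mol; -16.4 kcal/mol to -14.1 kcal/mol holds four in five; this step's own correction lies over that range. The finer rule puts the reaction energy in free energy of a further step of the class at its electronic reaction energy less 15.1 kcal/mol, margin 1.3 kcal/mol (how far that range reaches from its median); neither margin says how accurate a reaction energy is at this level: each measures the spread of the correction. The coarser rule, worked on this step, gives -8.8 kcal/mol where the calculation has -7.4 kcal/mol: 1.4 kcal/mol apart, inside the coarser rule's margin of 2.0 kcal/mol. With the class's median instead, 6.3 kcal/mol less 15.1 kcal/mol makes -8.8 kcal/mol, 1.4 kcal/mol away from the computed -7.4 kcal/mol, outside the class's margin of 1.3 kcal/mol; of the two rules neither lands nearer.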